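`C=C[N:1]=[N+:8]=[N-:9].FC(F)C[C:4]#[CH:7]>>C=C[n:1]1[n:8][n:9][cH:7][c:4]1CC(F)F`

`C=CC[N:1]=[N+:8]=[N-:9].FC(F)C[C:4]#[CH:7]>>C=CC[n:1]1[n:8][n:9][cH:7][c:4]1CC(F)F`

One class holds both reactions shown: taken from left to right as drawn, either one is a 1,3-dipolar cycloaddition of an azide to an alkyne.

The single change between the two structures is the group on N1: a vinyl group in the vinyl member, an allyl group in the allyl member. The vinyl group is bonded to N1 through a carbon of its carbon-carbon double bond; in the allyl group, one methylene carbon stands between N1 and that double bond. The left-hand side of each reaction holds two separate molecules: an organic azide, whose three nitrogens are N1, N8 and N9, and a terminal alkyne, whose triple bond joins C4 to C7, with a hydrogen on C7 and a difluoroethyl group on C4. The right-hand side holds one molecule, a triazole, with a ring of five atoms in the sequence N1, N8, N9, C7, C4. In both members the right-hand side has two bonds that the left-hand side lacks: N1-C4 and N9-C7. No pair of bonded atoms is parted; the triple bond C4-C7 and the azide's N8-N9 are ring bonds on the right-hand side. On both sides of each reaction the changed group stands on N1, itself an atom that gains a new bond.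

One definition serves both members: right-hand side less left-hand side, taken between the separate, relaxed molecules of the two sides; the four reaction energies are electronic energies, computed for the gas phase; the same structures, those optimised at B3LYP-D3(BJ)/def2-SVP, are used at both levels; lower means more negative or less positive, and a lower member is named only where the two differ by more than 1.0 kcal/mol. At B3LYP/def2-SVP the vinyl member shows a reaction energy of -66.5 kcal/mol, the allyl member one of -70.1 kcal/mol: a difference of 3.6 kcal/mol, and the allyl member lies lower. The reaction energies at B3LYP-D3(BJ)/def2-SVP are -72.4 kcal/mol (the vinyl member) and -77.6 kcal/mol (the allyl member), so that the allyl member lies 5.2 kcal/mol lower. The allyl member's reaction energy less the vinyl member's equals the energy of an exchange on paper, in which the allyl member's reaction runs forwards and the vinyl member's backwards. The step from B3LYP/def2-SVP to B3LYP-D3(BJ)/def2-SVP changes the reaction energy of the vinyl member by -5.9 kcal/mol and that of the allyl member by -7.5 kcal/mol; that takes the difference from -3.6 kcal/mol to -5.2 kcal/mol: a change of 1.6 kcal/mol. The count for this class covers 697 pairs built from 504 reactions: the median shift of a reaction energy is 6.4 kcal/mol in size, the median change of a difference 0.5 kcal/mol; eight in ten differences change by 1.0 kcal/mol or less; a lower member can be named at B3LYP/def2-SVP in 446 pairs: at B3LYP-D3(BJ)/def2-SVP the same member is lower in 388, the other in 4, and the call is too close in 54; the pairs counted for the class include this pair. For a pair of the class that was not counted, carry the difference at B3LYP/def2-SVP over unchanged; eight times out of ten the difference at B3LYP-D3(BJ)/def2-SVP lies within 1.0 kcal/mol of that; of the 446 ranked pairs the ranking survives in 388; for a single reaction energy the median shift is 6.4 kcal/mol: at least twice a difference's 0.5 kcal/mol; what is measured is the change of level, not the error of either level. This pair's own difference changes by 1.6 kcal/mol between the two settings, outside the rule's 1.0 kcal/mol; the ranking is the same both times: the allyl member lies lower at B3LYP/def2-SVP and at B3LYP-D3(BJ)/def2-SVP.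

How often such an estimate holds was counted on some computed cases of the class; for further cases it may hold less often.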